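A pair of benzene rings and a pyrrolidine ring make up the molecule, `c1[cH:1][c:6](ccc1C#Cc1ccc(cc1)OC)[C:4]([N:3]1[CH2:2]C[C@@H](O)[CH2:7]1)=[O:5]`. A carbon-carbon triple bond links the benzene rings at opposite corners. The far ring carries a methoxy group opposite that link, and the near ring carries the carbonyl carbon C4 at C6, also opposite the link. C4 holds O5 and the ring nitrogen N3, whose neighbours C2 and C7 belong to the pyrrolidine ring, and a hydroxyl group sits on the ring carbon bonded to C7. The source of both geometries and energies is OrbMol v2, which is a neural network potential. The pyrrolidine ring swings as a unit about C4-N3, with C6 and O5 as the fixed partners on C4. What happens here is a rotation around the bond from carbon to nitrogen in a tertiary amide. The drawing leaves several questions open. Which ring carbon faces O5 at each end of the motion? Does C4-N3 stretch on the way up, and does N3 fold into a pyramid? Does the benzene ring at C6 take part? What does the passage cost, and do the two ends differ in energy?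

Begin with the ring carbons. At the outset C7 stands on the side of O5, and at the finish C2 does. The dihedral angle O5-C4-N3-C2 is about 160° at the outset, 58° at the top and about 0° at the finish. The dihedral angle O5-C4-N3-C7 is about 5° at the outset, -59° at the top and about -155° at the finish. At the top C7 and C2 straddle the carbonyl plane and lean toward O5. Now the bonds at the carbonyl carbon. At the top C4-N3 measures 1.44 Å; it is 1.36 Å at the outset and 1.36 Å at the finish. C4-O5 is 1.22 Å at the outset, 1.21 Å at the top and 1.22 Å at the finish. The total of the bond angles around N3 moves from 356° through about 330° at the top to 356°. The benzene ring at C6 remains to be read. A turn about C6-C4 comes with the motion. The twist about C6-C4 (zero when flat) is about 40° at the outset, about 0° at the top and about 45° at the finish. OrbMol v2 imitates ωB97M-V/def2-TZVPD. With the shape read, the energetic account can begin. Barriers count from the first minimum, in gas-phase electronic energy. The motion has a barrier of 12.0 kcal/mol. A single starting conformer stands behind the barrier. The end minus the start is 0.7 kcal/mol, too little to call one the lower. Just one of the two paths over the top was calculated.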